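`O=C1CC[N+:8](=[CH2:7])[N-:4]1.FC(F)(F)[N:9]=[CH2:2]`

Two new bonds have to be made, C7-C2 and N4-N9, in the step `O=C1CC[N+:8](=[CH2:7])[N-:4]1.FC(F)(F)[N:9]=[CH2:2]>>O=C1CC[N:8]2[CH2:7][CH2:2][N:9](C(F)(F)F)[N:4]12`. In `[CH2:7]=[N+:8]1CCC(=O)[N-:4]1`, N8 carries the positive formal charge, N4 carries the negative one, and C7 is the methylene end on N8. In `[CH2:2]=[N:9]C(F)(F)F`, N9 bears the trifluoromethyl group and C2 is the methylene end. Neither of the drawn carbon-nitrogen double bonds survives: C7-N8 drops to a single bond, and C2-N9 drops to a single bond. As drawn, from left to right, this step is a 1,3-dipolar cycloaddition of an azomethine imine to an imine. This way round is computed here as a rival to the other one; whether partners of these two kinds take it in an experiment is not said here.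

The transition state of this step is endo. A sceptic wants to know what one figure for its height stands for. How high is the saddle point, counted from where, and in what kind of energy? Does the figure move when the kind of energy changes, and by how much? Does the standard state move it too? None of this can be weighed until the convention is fixed.

The convention comes from the calculation itself: barriers are counted from the separated molecules; unless something else is named they are given in electronic energy, in the gas phase, at ωB97M-V/def2-TZVP//B3LYP-D3(BJ)/def2-SVP. On those terms the step faces a barrier in electronic energy above the separated molecules at ωB97M-V/def2-TZVP//B3LYP-D3(BJ)/def2-SVP in the gas phase that comes to 12.7 kcal/mol.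

Does that figure stay put at the next kind of energy? The calculation reports a barrier in electronic energy with zero-point energy above the separated molecules at ωB97M-V/def2-TZVP//B3LYP-D3(BJ)/def2-SVP in the gas phase that comes to 14.1 kcal/mol. Enthalpy comes next on the list of kinds, and here the step shows a barrier in enthalpy above the separated molecules at ωB97M-V/def2-TZVP//B3LYP-D3(BJ)/def2-SVP in the gas phase that comes to 13.5 kcal/mol.

The free energy of activation is the free energy of the saddle point minus that of the starting molecules in their standard state, the quantity from which a rate constant is built. For this step the calculation has a barrier in free energy (harmonic, 1 atm) above the separated molecules at ωB97M-V/def2-TZVP//B3LYP-D3(BJ)/def2-SVP in the gas phase that comes to 27.7 kcal/mol. Seen as a shift, going from electronic energy to free energy (harmonic, 1 atm) at B3LYP-D3(BJ)/def2-SVP in the gas phase raises the barrier, counted from the separated molecules, by 15.0 kcal/mol.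

What does the treatment of low modes do to this figure? A second treatment yields a barrier in free energy (low modes after Grimme, 1 atm) above the separated molecules at ωB97M-V/def2-TZVP//B3LYP-D3(BJ)/def2-SVP in the gas phase that comes to 28.0 kcal/mol.

One choice remains open, the standard state. With harmonic modes, the other standard state brings a barrier in free energy (harmonic, 1 M) above the separated molecules at ωB97M-V/def2-TZVP//B3LYP-D3(BJ)/def2-SVP in the gas phase that comes to 25.8 kcal/mol. With the second treatment of low modes, the same choice brings a barrier in free energy (low modes after Grimme, 1 M) above the separated molecules at ωB97M-V/def2-TZVP//B3LYP-D3(BJ)/def2-SVP in the gas phase that comes to 26.1 kcal/mol.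

Where does the step lead, once the saddle point is passed? The step has a reaction energy in electronic energy between the minima at the two ends of the path at B3LYP-D3(BJ)/def2-SVP in the gas phase that comes to -6.8 kcal/mol. The path shows a reaction energy in electronic energy between the minima at the two ends of the path at ωB97M-V/def2-TZVP//B3LYP-D3(BJ)/def2-SVP in the gas phase that comes to -10.1 kcal/mol.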